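`[H]/[N:5]=[C:9](/ON)[C:2](C=C)=[O:1].[H][H]`

Let us start with the bonds. N5-Ha forms, O1-Hb forms, and Hb-Ha breaks. That is the whole inventory of sigma changes when dihydrogen, `[H][H]`, meets `[H]/[N:5]=[C:9](/ON)[C:2](C=C)=[O:1]` and gives `C=C/[C:2]([OH:1])=[C:9](\ON)[NH2:5]`.

Now we walk along the skeleton. O1 is doubly bonded to C2, C2 is singly bonded to C9, and C9 is doubly bonded to N5. One hydrogen atom lands on each end of that four-atom chain. In the drawn product C2-O1 drops to a single bond, C9-C2 rises to a double bond, and C9-N5 drops to a single bond. The vinyl group on C2 and the aminooxy group on C9 are drawn unchanged on both sides of the arrow. Counting O1, C2, C9, N5, Ha and Hb, we see that at the saddle point the reacting atoms form a ring of six atoms.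

The saddle point and the minima on both sides of it are optimised at B3LYP-D3(BJ)/def2-SVP, and every other level we discuss is a single point on those geometries. Before any energy goes on the board, our convention: energies are given in electronic energy at B3LYP-D3(BJ)/def2-SVP in the gas phase, unless something else is named, and a barrier is counted from the separated molecules.

What is open, then? How high is the barrier for this step? How does the number differ when we go from the level of the geometries to each of the others? And what does the dispersion term do?

We take the dispersion term to begin with: at B3LYP-D3(BJ)/def2-SVP, in electronic energy, the D3(BJ) dispersion term lowers the barrier, counted from the separated molecules, by 2.5 kcal/mol. Next we change level and keep the geometries: set against B3LYP-D3(BJ)/def2-SVP, M06-2X/def2-TZVP//B3LYP-D3(BJ)/def2-SVP raises the barrier, counted from the separated molecules, by 7.9 kcal/mol, both in electronic energy in the gas phase. For the remaining level the calculation finds this shift: set against B3LYP-D3(BJ)/def2-SVP, ωB97M-V/def2-TZVP//B3LYP-D3(BJ)/def2-SVP raises the barrier, counted from the separated molecules, by 8.1 kcal/mol, both in electronic energy in the gas phase.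

With the shifts on the board, we write the barriers themselves beside them: with the saddle point and the minima on both sides kept as optimised at B3LYP-D3(BJ)/def2-SVP, the barrier in electronic energy above the separated molecules in the gas phase comes to 47.5 kcal/mol at B3LYP-D3(BJ)/def2-SVP, 50.0 kcal/mol at B3LYP/def2-SVP, 55.4 kcal/mol at M06-2X/def2-TZVP and 55.6 kcal/mol at ωB97M-V/def2-TZVP.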